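The reaction `Clc1ccc([N:6]=[N+:4]=[N-:8])cc1.O=C[CH:7]=[CH2:1]>>O=C[C@H:7]1[N:8]=[N:4][N:6](c2ccc(Cl)cc2)[CH2:1]1` asks for two new bonds: N6-C1 forms, N8-C7 forms, N6-N4 drops to a single bond, C1-C7 drops to a single bond, and nothing has to break outright. The first partner is an aryl azide, a benzene ring with a chlorine para to a chain of three nitrogens. N6 is the nitrogen on the ring, N4 is the middle one with the formal plus charge, and N8 is the terminal one with the formal minus charge. The second partner is acrolein, three carbons in a row with an aldehyde group at one end and a carbon-carbon double bond at the other. C1 is the methylene end of that double bond, with two hydrogens on it. C7 is the inner alkene carbon, with one hydrogen and the aldehyde group attached directly. What comes out has a new ring of five atoms, made of the three nitrogens and the two alkene carbons. N6 now bears the aryl ring, N4 and C1. C7 now bears the aldehyde group, a hydrogen, N8 and C1, and it is a stereocentre in the product. The formal charges on N4 and N8 are gone.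

33 reactions that we have computed ourselves make up a card (a summary in numbers, counted over reactions of one class) of this reaction's class: each is, as drawn, a 1,3-dipolar cycloaddition of an azide to an alkene; they all pair an azide with a monosubstituted alkene; for each the path counted is the one that bonds the substituted carbon of the alkene to the terminal nitrogen of the azide. Energies are electronic energies at ωB97M-V/def2-TZVP//B3LYP-D3(BJ)/def2-SVP in the gas phase; a barrier counts from the separated molecules. The card's barriers: median 18.4 kcal/mol; eight in ten from 16.0 kcal/mol to 23.8 kcal/mol. Tried on its own members, each left out in turn, the median of the others misses the calculated barrier by 2.7 kcal/mol on the mean; 45% of these estimates lie within two kcal/mol. For this reaction, left out of the count, the card says 18.5 kcal/mol. The barrier that the calculation finds for this reaction is 16.8 kcal/mol. Held against the range that eight in ten of the card's barriers fill, this barrier lies inside it. By 1.7 kcal/mol the estimate is too high: a miss smaller than the card's mean error, 2.7 kcal/mol. At the saddle point, N6-C1: between 2.03 Å and 2.17 Å in eight of ten of the card's reactions, 2.11 Å by the card's estimate, 2.04 Å in the calculation; N8-C7: between 2.13 Å and 2.25 Å in eight of ten of the card's reactions, 2.19 Å by the card's estimate, 2.25 Å in the calculation. Of the two forming bonds, estimate and calculation have the same one as the longer: N8-C7.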